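How close does a forecast made from the bare structures come to the computed barrier and transition state of this step?

Start with what the forecaster could see, and what it could not. The forecaster saw the structures, the bonds that change, the level and the medium, and it saw no number of the calculation. Here is the step as it lay before it: `C/[N:8]=[N+:4](\C)[N-:6]C(=O)C(F)(F)F.c1coc([C:1]#[CH:3])n1>>C[N:8]1[N:4](C)[N:6](C(=O)C(F)(F)F)[C:1](c2ncco2)=[CH:3]1`. As drawn, from left to right, this step is a 1,3-dipolar cycloaddition of an azimine to an alkyne. Partner A is `C/[N:8]=[N+:4](\C)[N-:6]C(=O)C(F)(F)F`, which bears N4, N6 and N8, and partner B is `[CH:3]#[C:1]c1ncco1`, which bears C1 and C3.

Read the drawing atom by atom. N8 carries a methyl group. N4 carries the second methyl group and a formal positive charge, and N6 carries the trifluoroacetyl group and a formal negative charge. On the alkyne, C1 carries the oxazole ring and C3 carries the terminal hydrogen. The new bonds are N8-C3 and N6-C1, and the atoms N8, N4, N6, C1 and C3 close a ring of five.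

From there the forecaster reasoned about the two ends of the dipole. The forecaster reasoned that the trifluoroacetyl group would draw the negative charge away from N6 into the carbonyl. It thought that N6 would be the sluggish end. It reasoned that N8 with its methyl would be the reactive end. The forecaster expected the oxazole ring at C1 to pull electron density toward itself. It reasoned that C3 would then be the best electrophile of the alkyne. It reasoned that N8 to C3 would pair the best nucleophile with the best electrophile. The forecaster concluded that N8-C3 should be the shorter forming bond at the transition state. It pictured an acylated nitrogen approaching a substituted carbon and expected N6-C1 to stay long. It guessed a length for each of the two.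

For the energy, the forecaster judged the azimine to be a high-energy, reactive dipole. It reasoned that trading two pi bonds for two sigma bonds would release much energy. The forecaster concluded that the step should reach its transition state early. It guessed a figure for the barrier on the same reasoning.

Now to the calculation, and to the geometry of the saddle point. The optimised structure has N8-C3 at 1.99 Å at the transition state. The forecast of 2.18 Å for N8-C3 was 0.19 Å too long. At the other pair of termini the saddle point shows N6-C1 at 2.37 Å. The forecast of 2.40 Å for N6-C1 was 0.03 Å too long, which counts as a hit. For scale, the ring closed at the far end of the path has N8-C3 at 1.38 Å at the product end of the path and N6-C1 at 1.44 Å.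

Lengths are one measure, and bond orders are another. A word on terms comes first: by bond order is meant the Wiberg bond order in the IAO basis, by charge the IAO charge, at B3LYP-D3(BJ)/def2-SVP. The saddle point carries a bond order of 0.41 for N8-C3 at the transition state and a bond order of 0.21 for N6-C1. Inside the two partners the same structure has a bond order of 1.32 for N8-N4, a bond order of 2.42 for C3-C1 and a bond order of 1.26 for N4-N6. Along the path the bonds change in one stage. Put as progress, N8-C3 stands at 35% of its change in bond order at the transition state. In the same terms, N6-C1 stands at 21% of its change in bond order. On average the two forming bonds stand at 28% of their change in bond order, and the calculation adds a synchronicity of 0.76 at the transition state. The blind forecast that the transition state would be early holds: the saddle point is early.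

That leaves the energy of the step, and one convention comes with it: barriers are counted from the complex of the two partners; unless something else is named they are given in electronic energy, in the gas phase, at ωB97M-V/def2-TZVP//B3LYP-D3(BJ)/def2-SVP. Between the two ends of the path the calculation arrives at a reaction energy in electronic energy between the minima at the two ends of the path at ωB97M-V/def2-TZVP//B3LYP-D3(BJ)/def2-SVP in the gas phase that comes to -50.9 kcal/mol. For the climb itself, on the geometries optimised at B3LYP-D3(BJ)/def2-SVP, the saddle point's and those of the minima on both sides, the barrier in electronic energy above the complex of the two partners in the gas phase comes to 16.1 kcal/mol at B3LYP-D3(BJ)/def2-SVP, 20.0 kcal/mol at M06-2X/6-311+G(d,p), 20.4 kcal/mol at M06-2X/def2-TZVP, 21.1 kcal/mol at ωB97X-D/def2-TZVP and 19.7 kcal/mol at ωB97M-V/def2-TZVP. The blind forecast of 13.0 kcal/mol for the barrier in electronic energy above the complex of the two partners at ωB97M-V/def2-TZVP//B3LYP-D3(BJ)/def2-SVP in the gas phase was 6.7 kcal/mol too low.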